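Look first at what sits around the reacting atoms. One partner is `C[C:8](=[O:4])O`: its carbon C8 carries a methyl group, a hydroxyl group and the doubly bonded oxygen O4. The other partner is `[CH3:6][NH:5][O:9]C`: nitrogen N5 carries one hydrogen, the methoxy oxygen O9 and the methyl carbon C6, and H6 is one of the hydrogens on C6. With labels the whole step is `C[C:8](O)=[O:4].C[O:9][NH:5][CH3:6]>>C[O:9][C:8](C)(O)[OH:4].[NH:5]=[CH2:6]`.

Which bonds have to change? O9-C8 forms and H6-O4 forms. C6-H6 breaks and N5-O9 breaks. In the drawing C8-O4 drops to a single bond and C6-N5 rises to a double bond. You end up with `C[O:9][C:8](C)(O)[OH:4]`, where C8 holds three oxygens and a methyl group, and with the small fragment `[CH2:6]=[NH:5]`. Count the reacting atoms round: H6, C6, N5, O9, C8, O4. They form a ring of six atoms at the transition state.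

What would you expect from the drawings alone? The forecaster pictured a group transfer round that ring with no intermediate, so the path should run in one stage. The forecaster reasoned that the bond between nitrogen and oxygen is weak, and that this part of the change should develop readily. It thought the hydrogen transfer would be the hard part, since H6 was thought to be non-acidic and O4 only a middling acceptor. The forecaster judged C8 to be a reluctant target for an incoming oxygen, and it expected a high barrier that the weak bond and the new bonds of the products would partly offset. The forecaster expected C6-H6 to stretch before H6-O4 is built up. The forecaster assumed a slightly energy-releasing step with a demanding hydrogen transfer, so the transition state should lie near the middle of the path.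

Now walk along the path with me. Two conventions come first: barriers are counted from the complex of the two partners; unless something else is named they are given in electronic energy, in the gas phase, at B3LYP-D3(BJ)/def2-SVP; charges are IAO charges and bond orders are Wiberg bond orders in the IAO basis.

Where do the four atom pairs stand at the reactant end? Keep your eye on the gap between O9 and C8 and on the hydrogen at C6: 1% into the stretch of the path in which the bonds change, the electronic energy at B3LYP-D3(BJ)/def2-SVP in the gas phase stands at 19.7 kcal/mol above the complex of the two partners; O9-C8 is 2.25 Å long (bond order 0.07), H6-O4 is 1.82 Å long (0.05), C6-H6 is 1.09 Å long (0.90), N5-O9 is 1.46 Å long (0.95).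

Where is the top of the profile? In the calculation the transition state lies at 59% of the stretch of the path in which the bonds change. On its position: the blind forecast that the transition state would be central holds: judged by how far the bond changes have come, the transition state is central. At that summit, at the transition state, H6-O4, C6-H6 and N5-O9 are about equally far along. As for the sequence of the two bonds to H6, the blind forecast that C6-H6 would change before H6-O4 along the path stays open: the calculation does not settle it.

How high is the summit? The path's own profile shows a barrier of 58.1 kcal/mol in electronic energy above the complex of the two partners at B3LYP-D3(BJ)/def2-SVP in the gas phase. An energy evaluation on the same geometries returns a barrier of 66.0 kcal/mol in electronic energy above the complex of the two partners at ωB97M-V/def2-TZVP//B3LYP-D3(BJ)/def2-SVP in the gas phase. The blind forecast of 38.0 kcal/mol for the barrier in electronic energy above the complex of the two partners at B3LYP-D3(BJ)/def2-SVP in the gas phase was 20.1 kcal/mol too low.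

Now step beyond the summit and ask where H6 sits and what remains between N5 and O9: 75% into the stretch of the path in which the bonds change, the electronic energy at B3LYP-D3(BJ)/def2-SVP in the gas phase stands at 42.5 kcal/mol above the complex of the two partners; O9-C8 is 1.82 Å long (bond order 0.59), H6-O4 is 1.00 Å long (0.72), C6-H6 is 1.67 Å long (0.12), N5-O9 is 2.00 Å long (0.19).

And the shape of the whole profile? The blind forecast that the path would run in one stage holds: the path has a single stage.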